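The five-membered ring of `COc1ccc([C:1]2=[CH:7][CH2:5]S[CH2:3]2)cc1` holds one sulfur atom, bonded to the two saturated carbons C3 and C5. C3 carries H3 and is bonded to C1. C1 bears the para-methoxyphenyl group and is doubly bonded to C7, while C5 carries H5 and is bonded to C7. The step as drawn is `COc1ccc([C:1]2=[CH:7][CH2:5]S[CH2:3]2)cc1>>COc1ccc(-[c:1]2[cH:7][cH:5]s[cH:3]2)cc1.[H][H]`.

As drawn, from left to right, this step is a loss of dihydrogen from a five-membered ring (a 1,4-elimination across the ring).

H5-C5 breaks, C3-H3 breaks and H5-H3 forms. In the drawn product ring, C5-C7 rises to a double bond, C1-C3 rises to a double bond and C7-C1 drops to a single bond.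

The forecaster pictured both hydrogens leaving in one concerted event. It expected two strong carbon-hydrogen bonds to stretch before the new bond had developed much. It also expected the gain from the finished ring to arrive only late along the path. The forecaster argued that sulfur next to C3 and C5 should weaken those carbon-hydrogen bonds somewhat. For the whole step, the forecaster reasoned that a sulfur ring should offer less driving force than a benzene ring. It expected the step to lie uphill on the electronic surface.

Energies are given in electronic energy at ωB97M-V/def2-TZVP//B3LYP-D3(BJ)/def2-SVP in the gas phase and a barrier is counted from the reactant at its lowest located minimum, unless something else is named. The calculation sets the saddle point at a 63.1 kcal/mol barrier above the reactant at its lowest located minimum, in electronic energy at ωB97M-V/def2-TZVP//B3LYP-D3(BJ)/def2-SVP in the gas phase. The blind forecast of 46.0 kcal/mol for the barrier in electronic energy above the reactant at its lowest located minimum at ωB97M-V/def2-TZVP//B3LYP-D3(BJ)/def2-SVP in the gas phase lies 17.1 kcal/mol under the calculated value.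

Zero-point motion enters next, with a 58.3 kcal/mol barrier above the reactant at its lowest located minimum, in electronic energy with zero-point energy at ωB97M-V/def2-TZVP//B3LYP-D3(BJ)/def2-SVP in the gas phase. Enthalpy then gives a 57.8 kcal/mol barrier above the reactant at its lowest located minimum, in enthalpy at ωB97M-V/def2-TZVP//B3LYP-D3(BJ)/def2-SVP in the gas phase. The free energy of activation is the difference in Gibbs free energy between the transition state and the reactant, the quantity that enters the rate of a step. This quantity comes to a 59.3 kcal/mol barrier above the reactant at its lowest located minimum, in free energy (harmonic, 1 atm) at ωB97M-V/def2-TZVP//B3LYP-D3(BJ)/def2-SVP in the gas phase. A second treatment of the low modes gives a 59.0 kcal/mol barrier above the reactant at its lowest located minimum, in free energy (low modes after Grimme, 1 atm) at ωB97M-V/def2-TZVP//B3LYP-D3(BJ)/def2-SVP in the gas phase. Switching the standard state gives a 59.3 kcal/mol barrier above the reactant at its lowest located minimum, in free energy (harmonic, 1 M) at ωB97M-V/def2-TZVP//B3LYP-D3(BJ)/def2-SVP in the gas phase.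

The functional and basis set are the next variable, on unchanged geometries. On the geometries optimised at B3LYP-D3(BJ)/def2-SVP, the saddle point's and those of the minima on both sides, the barrier in electronic energy above the reactant at its lowest located minimum in the gas phase comes to 60.4 kcal/mol at B3LYP-D3(BJ)/def2-SVP, 67.5 kcal/mol at M06-2X/6-31G(d), 59.5 kcal/mol at PBE0-D3(BJ)/def2-TZVP, 66.1 kcal/mol at ωB97X-D/6-311+G(d,p) and 63.1 kcal/mol at ωB97M-V/def2-TZVP.

A continuum solvent model comes last. At B3LYP-D3(BJ)/def2-SVP, in electronic energy, the SMD (solvation model based on density) continuum model of acetonitrile in place of the gas phase moves the barrier, counted from the reactant at its lowest located minimum, by 0.8 kcal/mol: the two values count as about the same.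

The path ends with a 14.6 kcal/mol reaction energy between the minima at the two ends of the path, in electronic energy at ωB97M-V/def2-TZVP//B3LYP-D3(BJ)/def2-SVP in the gas phase. The overall step has a 15.9 kcal/mol reaction energy between the separate, relaxed molecules of the two sides, in electronic energy at ωB97M-V/def2-TZVP//B3LYP-D3(BJ)/def2-SVP in the gas phase. The blind forecast of 3.0 kcal/mol for the reaction energy in electronic energy between the separate, relaxed molecules of the two sides at ωB97M-V/def2-TZVP//B3LYP-D3(BJ)/def2-SVP in the gas phase lies 12.9 kcal/mol under the calculated value.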